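Look at what sits on the reacting atoms in `Clc1ccc([N:2]=[N+:5]=[N-:3])cc1.CCC[C:7]#[C:6]C>>CCC[c:7]1[n:2](-c2ccc(Cl)cc2)[n:5][n:3][c:6]1C`. On the left, N2 carries the para-chlorophenyl ring and is bonded to the central nitrogen N5, whose other neighbour is the terminal nitrogen N3, which bears no group at all. On the alkyne, C7 carries a propyl chain and C6 a methyl group, and these two carbons are joined by the triple bond. On the right we read two new bonds: N2-C7 forms and N3-C6 forms. The nitrogen with the ring ends up bonded to the carbon with the propyl chain, and the terminal nitrogen to the carbon with the methyl group. The product as drawn holds a five-membered ring made of C7, N2, N5, N3 and C6.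

As drawn, from left to right, this step is a 1,3-dipolar cycloaddition of an azide to an alkyne.

We take the saddle point and the minima on both sides from an optimisation at B3LYP-D3(BJ)/def2-SVP in the gas phase; every other level we discuss today is a single point on those structures. How high is the barrier at the geometry's own level? What number do we get with the dispersion term removed, with another basis set, with another functional? And what becomes of the reaction energy each time?

Unless something else is named, barriers are counted from the separated molecules and given in electronic energy, in the gas phase, at B3LYP-D3(BJ)/def2-SVP. We start at home, where the calculation finds a barrier of 14.4 kcal/mol at B3LYP-D3(BJ)/def2-SVP in the gas phase, in electronic energy, above the separated molecules. For the step as a whole we write down a -68.5 kcal/mol reaction energy at B3LYP-D3(BJ)/def2-SVP in the gas phase, in electronic energy, between the separate, relaxed molecules of the two sides.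

Now we take the dispersion term away. What remains on the board is a barrier of 22.3 kcal/mol at B3LYP/def2-SVP//B3LYP-D3(BJ)/def2-SVP in the gas phase, in electronic energy, above the separated molecules. Beside it goes a -58.7 kcal/mol reaction energy at B3LYP/def2-SVP//B3LYP-D3(BJ)/def2-SVP in the gas phase, in electronic energy, between the separate, relaxed molecules of the two sides. At B3LYP-D3(BJ)/def2-SVP, in electronic energy, the D3(BJ) dispersion term lowers the barrier, counted from the separated molecules, by 7.9 kcal/mol.

Next we restore the dispersion term and change the basis set. This gives us a barrier of 17.7 kcal/mol at B3LYP-D3(BJ)/def2-TZVP//B3LYP-D3(BJ)/def2-SVP in the gas phase, in electronic energy, above the separated molecules. The step itself comes with a -61.5 kcal/mol reaction energy at B3LYP-D3(BJ)/def2-TZVP//B3LYP-D3(BJ)/def2-SVP in the gas phase, in electronic energy, between the separate, relaxed molecules of the two sides. From B3LYP-D3(BJ)/def2-SVP to B3LYP-D3(BJ)/def2-TZVP//B3LYP-D3(BJ)/def2-SVP the barrier, counted from the separated molecules, rises by 3.3 kcal/mol; both barriers are in electronic energy in the gas phase.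

Now we return to the first basis set and change the functional. Here we find a barrier of 14.8 kcal/mol at PBE0-D3(BJ)/def2-SVP//B3LYP-D3(BJ)/def2-SVP in the gas phase, in electronic energy, above the separated molecules. For the whole step the entry is a -77.1 kcal/mol reaction energy at PBE0-D3(BJ)/def2-SVP//B3LYP-D3(BJ)/def2-SVP in the gas phase, in electronic energy, between the separate, relaxed molecules of the two sides. From B3LYP-D3(BJ)/def2-SVP to PBE0-D3(BJ)/def2-SVP//B3LYP-D3(BJ)/def2-SVP the barrier, counted from the separated molecules, moves by 0.4 kcal/mol: the two values count as about the same; both barriers are in electronic energy in the gas phase.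

One combination remains, this functional with the second basis set. The board now gets a barrier of 17.5 kcal/mol at PBE0-D3(BJ)/def2-TZVP//B3LYP-D3(BJ)/def2-SVP in the gas phase, in electronic energy, above the separated molecules. Under it we write a -71.5 kcal/mol reaction energy at PBE0-D3(BJ)/def2-TZVP//B3LYP-D3(BJ)/def2-SVP in the gas phase, in electronic energy, between the separate, relaxed molecules of the two sides. From B3LYP-D3(BJ)/def2-SVP to PBE0-D3(BJ)/def2-TZVP//B3LYP-D3(BJ)/def2-SVP the barrier, counted from the separated molecules, rises by 3.1 kcal/mol; both barriers are in electronic energy in the gas phase.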